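Question: how does dihydrogen add to `CC(C)=[NH+][C-](N)CN`, what does the transition state look like, and how high is the barrier?

Begin with the groups around the reacting atoms. In the reactant `C[C:6](C)=[NH+:9][C-:3](N)CN` the carbon C3 carries a formal negative charge. It bears an amino group and an aminomethyl group, and it is bonded to the nitrogen N9. That nitrogen carries one hydrogen and a formal positive charge, and it is drawn with a double bond to C6. Two methyl groups sit on C6. The second reactant is the hydrogen molecule `[H][H]`. In the product `C[CH:6](C)[NH:9][CH:3](N)CN` both carbons have four single bonds and N9 is a neutral amine nitrogen.

Setting the two sides next to each other gives the bond changes. C3-Ha forms. C6-Hb forms. Ha-Hb breaks. The reacting atoms C3, N9, C6, Hb and Ha make up a ring of five atoms at the transition state, and the product side is one molecule.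

What would one expect from the structures alone? The forecaster reasoned that C3 should act as the basic end and take Ha as a proton. It reasoned that this pull would polarise the hydrogen molecule, so that Hb would be handed to C6 as a hydride. The forecaster concluded that C3-Ha should be clearly the more developed of the two new bonds at the transition state. The forecaster thought that the amino substituents would make C3 a strong base, and it expected a fairly short contact between C3 and Ha. The two methyl groups were thought to make C6 a reluctant acceptor, which should leave the contact between C6 and Hb the longer one. On the energy, the forecaster argued that the hydrogen molecule would have to be substantially broken before either new bond is strong, so it expected a moderate cost.

Now the geometry at the saddle point. The calculation gives lengths of 1.74 Å for C3-Ha and 1.80 Å for C6-Hb and 0.90 Å for Ha-Hb at the transition state. On the contact at the anionic carbon: the forecast of 1.35 Å for C3-Ha is 0.39 Å shorter than the calculated value. On the contact at the carbon with the methyl groups: the forecast of 1.60 Å for C6-Hb is 0.20 Å shorter than the calculated value.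

How far has each bond changed there? A word on terms is needed: by bond order is meant the Wiberg bond order in the IAO basis, by charge the IAO charge, at B3LYP-D3(BJ)/def2-SVP on the data set's geometries. The calculation finds that C3-Ha has made 30% of its change in bond order at the transition state, and that C6-Hb has made 29% of its change in bond order. For the bond of the hydrogen molecule, Ha-Hb has made 35% of its change in bond order. On the two new bonds: the blind forecast that C3-Ha would be further along than C6-Hb at the transition state does not hold: at the transition state, C3-Ha and C6-Hb are about equally far along. The same picture is described by a synchronicity of 0.94 at the transition state. On the position of the saddle point between the two sides, the three forming and breaking bonds have made 32% of their change in bond order on average at the transition state, and this is an early transition state.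

Does the hydrogen molecule show proton and hydride ends at the saddle point? The calculation puts -0.04 e on Ha at the transition state and -0.06 e on Hb. These charges are nearly equal, so the forecast that the hydrogen molecule would be polarised into proton and hydride ends does not hold at the saddle point.

Then the energies. For what follows, energies are given in electronic energy at B3LYP-D3/TZVP in the gas phase, unless something else is named, and a barrier is counted from the separate reactants, each as the data set optimised it on its own. Bond orders and charges are ours, at B3LYP-D3(BJ)/def2-SVP on the geometries of the RGD1 data set; the energies are that set's own, at B3LYP-D3/TZVP; the set assigned the saddle point to this reaction with a trained classifier, and it reports no path followed from it at a DFT level. The calculation gives a barrier in electronic energy at B3LYP-D3/TZVP in the gas phase (above the separate reactants, each as the data set optimised it on its own) that comes to 9.1 kcal/mol. On the height of the barrier: the blind forecast of 20.0 kcal/mol for the barrier in electronic energy at B3LYP-D3/TZVP in the gas phase (above the separate reactants, each as the data set optimised it on its own) lies 10.9 kcal/mol over the calculated value. For the two sides, the calculation gives a -59.0 kcal/mol reaction energy in electronic energy at B3LYP-D3/TZVP in the gas phase (between the molecules of the two sides, each as the data set optimised it on its own). For the way back, the calculation gives a 68.1 kcal/mol reverse barrier in electronic energy at B3LYP-D3/TZVP in the gas phase (above the product as the data set optimised it on its own).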